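`C[CH:6]=[N+:4]=[N-:1].NC(=O)[CH:7]=[CH2:8]`

The ring to watch has five atoms at the saddle point, C6, N4, N1, C7 and C8, and the reaction as drawn is `C[CH:6]=[N+:4]=[N-:1].NC(=O)[CH:7]=[CH2:8]>>C[C@@H:6]1[N:4]=[N:1][C@@H:7](C(N)=O)[CH2:8]1`. Left of the arrow stand two separate molecules. The diazo compound brings a three-atom chain: C6 carries a methyl group and one hydrogen and is double-bonded to N4, N4 bears the formal plus charge, and N1 at the end of the chain bears the formal minus charge. Acrylamide brings the two-atom unit: C7 carries the amide group and one hydrogen, C8 is the methylene end, and a double bond joins them. Three atoms plus two gives the five of the ring, and the two ends of the chain, C6 and N1, are the atoms that need new partners. From the atoms alone two pairings are open, and the drawn product settles which one this step takes. C6-C8 forms, so the methyl-bearing carbon ends up on the methylene end. N1-C7 forms, so the terminal nitrogen ends up on the amide-bearing carbon. Two bonds form, then, and C6-N4 drops to a single bond and C8-C7 drops to a single bond. N4-N1 is drawn double on both sides of the arrow, and the formal charges on N4 and N1 are gone in the product. Reading round the product: a five-membered ring, C6, N4, N1, C7, C8, with the methyl group on C6, the amide group on C7, and C8 as a ring methylene between them. C6 and C7 each keep one hydrogen and are drawn as stereocentres. Every atom of both molecules stays in the product, so this is a plain addition with nothing lost. How high is the barrier to this ring closure?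

Each number in a solvent rests on single points at the gas-phase geometries, in electronic energy at B3LYP-D3(BJ)/def2-SVP, and is set against the gas phase; the barrier is counted from the complex of the two partners; up to 0.5 kcal/mol counts as about the same. For this ring closure the calculation finds a barrier of 10.9 kcal/mol in the gas phase. The conductor-like model lowers the barrier by 1.4 kcal/mol in acetonitrile and lowers it by 0.7 kcal/mol in toluene. SMD lowers the barrier by 1.2 kcal/mol in acetonitrile and lowers it by 0.6 kcal/mol in toluene. Which of the two continuum models is used, the conductor-like one or SMD, moves the barrier by no more than 0.5 kcal/mol for either solvent. Charges are IAO charges. The labelled atoms are C6, N4 and N1 of the diazo chain and C7 and C8 of the alkene unit: at them C6-C8 and N1-C7 form, C6-N4 and C8-C7 each drop to a single bond, and N4-N1 is drawn double on both sides. The labelled atoms bear 0.21 e less charge, whatever its sign, at the transition state than at the reactant end of the path. Of every 100 steps computed alike whose labelled atoms bear over 0.10 e less charge, signs aside, at the transition state, acetonitrile in the conductor-like model lowers the barrier in 31, leaves it about the same in 36 and raises it in 33: this step is one of the 31 with the lower barrier; in SMD acetonitrile lowers this step's barrier.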